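`C[C:1](=[O:3])[C:7](c1ccncc1)=[C:10]=[O:8].[CH:6]#[CH:4]>>C[c:1]1[o:3][cH:6][cH:4][c:10](=[O:8])[c:7]1-c1ccncc1`

`C[C:1](=[O:3])[C:7](C(F)(F)F)=[C:10]=[O:8].[CH:6]#[CH:4]>>C[c:1]1[o:3][cH:6][cH:4][c:10](=[O:8])[c:7]1C(F)(F)F`

The two reactions drawn here belong to one class: read from left to right, each is a [4+2] cycloaddition of an alpha-oxoketene with an alkyne to a 4H-pyran-4-one.

One group separates the two structures: C7 carries a 4-pyridyl group in the 4-pyridyl member and a trifluoromethyl group in the trifluoromethyl member. The rest of the drawings is identical. In both members the alpha-oxoketene is an open chain. A methyl group sits on the ketone carbon C1, which has a double bond to O3. C1 is joined to C7, C7 has a double bond to C10, and C10 has a double bond to O8. The partner is acetylene, with a triple bond between C6 and C4. Two bonds form, O3-C6 and C10-C4, and no bond breaks. In the new ring, O3-C1 drops to a single bond, C7-C10 drops to a single bond, and C1-C7 rises to a double bond. C6-C4 ends as a double bond. The changed group stands on C7, an atom that takes on no new partner. C7 is directly bonded to C10, one of the three carbons that gain a new bond. Each product is a ring of O3, C6, C4, C10, C7 and C1, with O8 as the carbonyl oxygen on C10, the methyl group on C1 and the changed group on C7.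

One set of geometries, from B3LYP-D3(BJ)/def2-SVP, serves both kinds of energy, and the harmonic frequencies come from there too; two barriers that lie 1.0 kcal/mol or less apart count as too close to call; the zero of both barriers is the separated molecules; every barrier below is computed at B3LYP-D3(BJ)/def2-SVP in the gas phase; a zero-point-corrected energy holds the electronic energy and the zero-point energy of the harmonic vibrations.

For the 4-pyridyl member the barrier in electronic energy is 17.0 kcal/mol, for the trifluoromethyl member it is 15.1 kcal/mol; the trifluoromethyl member's is the lower by 1.9 kcal/mol.

The barriers in the zero-point-corrected energy are 18.1 kcal/mol for the 4-pyridyl member and 16.3 kcal/mol for the trifluoromethyl member, a gap of 1.8 kcal/mol with the trifluoromethyl member as the lower.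

The 4-pyridyl member's barrier moves by +1.1 kcal/mol from electronic energy to the zero-point-corrected energy, the trifluoromethyl member's by +1.2 kcal/mol; the gap between the two, counted as the trifluoromethyl member's barrier less the 4-pyridyl member's, changes from -1.9 kcal/mol to -1.8 kcal/mol, by 0.1 kcal/mol.

Taking the counted pairs of the class together, 299 pairs of 216 reactions, the sizes of the moves have these medians: 1.0 kcal/mol for a barrier, 0.1 kcal/mol for a gap; for eight of ten gaps the move is 0.2 kcal/mol or less; counted over the 196 pairs whose gap is called in electronic energy: the same order in the zero-point-corrected energy in 194, the other order in none, too close to call in 2; the count holds this pair too.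

If a further pair of this class is in question, what the gap is in electronic energy serves as the estimate in the zero-point-corrected energy, and 0.2 kcal/mol is what eight of ten keep within; a single barrier is another matter: its median move, 1.0 kcal/mol, is at least twice the gap's, 0.1 kcal/mol; the 0.2 kcal/mol comes from the spread of the gaps' moves and holds nothing of the error of the harmonic treatment.

Here the gap moves by 0.1 kcal/mol and so lies within the 0.2 kcal/mol that eight of ten keep; the pair's order holds: the trifluoromethyl member has the lower barrier in electronic energy and in the zero-point-corrected energy.

How often such an estimate holds was counted on some computed cases of the class; for further cases it may hold less often.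

Outside that comparison, on the same geometries, the more reliable ωB97M-V/def2-TZVP gives electronic barriers of 23.1 kcal/mol for the 4-pyridyl member and 22.4 kcal/mol for the trifluoromethyl member. By those values the two barriers are too close to rank. With zero-point energy, by the same corrections as above, they become 24.2 kcal/mol for the 4-pyridyl member and 23.6 kcal/mol for the trifluoromethyl member, so there the two barriers are too close to rank.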